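Which bonds have to be made and broken in `Cl[C:7]([CH:2]=[C:6]=[O:9])=[O:10].C[C:8](c1ccc(Cl)cc1)=[O:3]>>C[C@@:8]1(c2ccc(Cl)cc2)[O:10][C:7](Cl)=[CH:2][C:6](=[O:9])[O:3]1`? Two bonds form, O10-C8 and C6-O3, and no bond of the drawn reactants breaks outright. Every other change is a change of order within chains of atoms that stay connected.

Which atoms of the two reactants meet? The ketene `Cl[C:7]([CH:2]=[C:6]=[O:9])=[O:10]` carries an acid chloride group on C2: C2 is joined to C6, the ketene carbon with its oxygen O9, and to C7, which bears the chlorine and the carbonyl oxygen O10. The ketone `C[C:8](c1ccc(Cl)cc1)=[O:3]` offers one carbonyl, C8 and O3, with C8 bearing the methyl group and the chlorophenyl group. O3 bonds to C6 and O10 bonds to C8, so the chain O10, C7, C2, C6 is capped at both ends by the two atoms of the ketone carbonyl.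

What ring results? The product `C[C@@:8]1(c2ccc(Cl)cc2)[O:10][C:7](Cl)=[CH:2][C:6](=[O:9])[O:3]1` holds a six-membered ring of C8, O10, C7, C2, C6 and O3. C8 now carries two ring oxygens, O3 and O10, along with its methyl and chlorophenyl groups, and is a stereocentre as drawn. C6 keeps O9 outside the ring, as the carbonyl of a cyclic ester. C7 keeps its chlorine.

What becomes of the double bonds? C7-C2 rises to a double bond. O10-C7, once the carbonyl of the acid chloride, drops to a single bond. C2-C6, once the ketene double bond, drops to a single bond. C8-O3, once the ketone carbonyl, drops to a single bond.

How high is the barrier of this step?

Each number in a solvent rests on single points at the gas-phase geometries, in electronic energy at B3LYP-D3(BJ)/def2-SVP, and is set against the gas phase; the barrier is counted from the complex of the two partners; up to 0.5 kcal/mol counts as about the same. The calculation finds a barrier of 8.3 kcal/mol in the gas phase.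

Acetonitrile raises the barrier by 0.3 kcal/mol in the conductor-like model and lowers it by 0.3 kcal/mol in SMD: both count as about the same as in the gas phase. Toluene raises the barrier by 0.1 kcal/mol in the conductor-like model and lowers it by 0.3 kcal/mol in SMD: both count as about the same as in the gas phase. Between the two solvents in the conductor-like model the barrier differs by 0.2 kcal/mol, which counts as about the same.

The charges are IAO charges. The labelled atoms are C2, C6, C7, O9 and O10 of the ketene and C8 and O3 of the ketone; at them O10-C8 and C6-O3 form, C7-C2 rises to a double bond, and O10-C7, C2-C6 and C8-O3 drop to single bonds. The labelled atoms bear 0.13 e more charge, whatever its sign, at the transition state than at the reactant end of the path. Of every 100 steps computed alike whose labelled atoms bear over 0.10 e more charge, signs aside, at the transition state, acetonitrile in the conductor-like model lowers the barrier in 62, leaves it about the same in 21 and raises it in 17: this step is one of the 21 with about the same barrier; in SMD acetonitrile leaves this step's barrier about the same.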